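`C/[N:1]=[NH+:6]\[C-:4](C)O.[H][H]`

Three bonds carry this reaction: C4-Ha forms, N1-Hb forms, and Ha-Hb breaks. The starting materials are `C/[N:1]=[NH+:6]\[C-:4](C)O` and dihydrogen, `[H][H]`, and the product is `C[NH:1][NH:6][CH:4](C)O`. The whole change reads `C/[N:1]=[NH+:6]\[C-:4](C)O.[H][H]>>C[NH:1][NH:6][CH:4](C)O`.

Look at the drawn structures for a moment. In the three-atom unit N1, N6, C4, the carbon C4 is drawn with a negative formal charge and carries a methyl group and a hydroxyl group. N6 in the middle is drawn with a positive formal charge and bears a hydrogen. N1 at the other end carries a methyl group and is drawn with a double bond to N6. Dihydrogen has to span the two ends of this unit: Ha goes to C4 and Hb goes to N1. In the product every atom of the unit is neutral and the bonds between them are drawn single.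

That leaves several things open. Where do the atoms stand at the start of the stretch in which the bonds change, and what does that point cost in energy? Where on that stretch does the transition state lie, and how high is it? How do the breaking of the dihydrogen bond and the making of the bond to nitrogen compare at the top? And is there any stop on the way?

Two conventions come before any number. On the energies, what follows is electronic energy at B3LYP-D3(BJ)/def2-SVP in the gas phase wherever nothing else is named, with each barrier counted from the complex of the two partners. On the bonds, bond orders are Wiberg bond orders in the IAO basis.

Start at the reactant end, and watch the two distances from the hydrogens to the ends of the unit alongside the bond within dihydrogen. According to the calculation, at 1% of the stretch of the path in which the bonds change the electronic energy at B3LYP-D3(BJ)/def2-SVP in the gas phase is 10.0 kcal/mol above the complex of the two partners, with C4-Ha at 2.37 Å (bond order 0.05), N1-Hb at 1.97 Å (0.09), Ha-Hb at 0.80 Å (0.90).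

Next comes the top of the path. As for its place, the transition state lies at 49% of the stretch of the path in which the bonds change. The climb comes out as an 18.2 kcal/mol barrier in electronic energy above the complex of the two partners at B3LYP-D3(BJ)/def2-SVP in the gas phase. A single-point check on the same geometries gives an 18.2 kcal/mol barrier in electronic energy above the complex of the two partners at ωB97M-V/def2-TZVP//B3LYP-D3(BJ)/def2-SVP in the gas phase.

How much of the bond making and breaking is done at that summit? Judged by how far the bond changes have come, the transition state is early. For the dihydrogen bond and the bond to nitrogen, Ha-Hb and N1-Hb are about equally far along at the transition state.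

Is there a resting place between the top and the product? In the computed profile, the path has a single stage.

What remains is the product end. The things to look at there are the two bonds to Ha and Hb from the unit and the gap between the two hydrogens that started out as one molecule. The computed path shows that at 95% of the stretch of the path in which the bonds change the electronic energy at B3LYP-D3(BJ)/def2-SVP in the gas phase is 21.7 kcal/mol below the complex of the two partners, with C4-Ha at 1.36 Å (bond order 0.81), N1-Hb at 1.05 Å (0.87), Ha-Hb at 1.61 Å (0.05).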